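Study note on one step, as drawn: `Cl[C:3]([CH:7]=[C:9]=[O:1])=[O:10].O=[N+]([O-])c1cccc([CH:6]=[O:2])c1>>O=[N+]([O-])c1cccc([C@H:6]2[O:10][C:3](Cl)=[CH:7][C:9](=[O:1])[O:2]2)c1`.

The forecaster reasoned that the central ketene carbon C9 would be strongly electrophilic and that the acid chloride group on C7 would make it more so.

The step drawn here, read from left to right, is a [4+2] cycloaddition of an alpha-oxoketene with a carbonyl compound to a 1,3-dioxin-4-one.

Partner A is `[O:1]=[C:9]=[CH:7][C:3](=[O:10])Cl`, which bears O1, C3, C7, C9 and O10, and partner B is `[O:2]=[CH:6]c1cccc([N+](=O)[O-])c1`, which bears O2 and C6.

What the drawing shows: C7 joins the ketene unit to the acid chloride carbon C3, and C6 is the aldehyde carbon on the aryl ring that bears the nitro group. The bonds that must form are O10-C6 and C9-O2. The product carries a six-membered ring. O10, C3, C7 and C9 end up in that ring beside O2 and C6. C3-C7 rises to a double bond. O10-C3, C7-C9 and C6-O2 each drops to a single bond. Chlorine stays on C3 and O1 stays on C9 as a carbonyl oxygen.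

Back to the forecast. The forecaster expected the aldehyde oxygen O2 to attack C9 as the natural opening event. The forecaster thought the chlorine on C3 would favour that opening move as well. The forecaster judged the closure from O10 to C6 to be a much weaker one that would trail behind. The forecaster reasoned that the electronic part of the climb should be easy and that bringing two molecules together should cost a large entropic penalty in a free energy. From there the forecaster guessed a value for the free-energy barrier. The forecaster pictured a transition state with C9-O2 already well developed and O10-C6 still long. From that picture it guessed a length for each of these two bonds. The forecaster concluded from an average of the advanced bond and the barely started one that the transition state would be central.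

Now the calculation. How high is the climb? Barriers are counted from the separated molecules; unless something else is named they are given in free energy (harmonic, 1 atm), in the gas phase, at ωB97M-V/def2-TZVP//B3LYP-D3(BJ)/def2-SVP. Keeping the structures of the saddle point and of the minima on both sides as B3LYP-D3(BJ)/def2-SVP gave them, the barrier in free energy (harmonic, 1 atm) above the separated molecules in the gas phase is 15.7 kcal/mol at B3LYP-D3(BJ)/def2-SVP, 20.3 kcal/mol at B3LYP/6-31G(d), 17.2 kcal/mol at PBE0-D3(BJ)/def2-TZVP, 21.3 kcal/mol at ωB97X-D/6-311+G(d,p) and 20.1 kcal/mol at ωB97M-V/def2-TZVP. The blind forecast of 26.0 kcal/mol for the barrier in free energy (harmonic, 1 atm) above the separated molecules at ωB97M-V/def2-TZVP//B3LYP-D3(BJ)/def2-SVP in the gas phase was 5.9 kcal/mol too high.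

For the step as a whole, next comes a reaction energy of 0.0 kcal/mol in free energy (harmonic, 1 atm) between the separate, relaxed molecules of the two sides at ωB97M-V/def2-TZVP//B3LYP-D3(BJ)/def2-SVP in the gas phase.

What does each partner pay to reach the shape of the saddle point? The electronic distortion energy of partner A at B3LYP-D3(BJ)/def2-SVP in the gas phase, 21.3 kcal/mol, is larger than that of partner B, 3.0 kcal/mol. Against that stands an electronic interaction energy of -23.3 kcal/mol between the two distorted partners at the transition state at B3LYP-D3(BJ)/def2-SVP in the gas phase.

Then the frontier orbitals of the separate partners. The list starts with the HOMO of partner A at -7.9 eV at B3LYP-D3(BJ)/def2-SVP and the LUMO of partner A at -2.4 eV at B3LYP-D3(BJ)/def2-SVP. Beside them stand the HOMO of partner B at -7.7 eV at B3LYP-D3(BJ)/def2-SVP and the LUMO of partner B at -3.0 eV at B3LYP-D3(BJ)/def2-SVP. Across the two possible pairings, the gap from the HOMO of partner A to the LUMO of partner B at B3LYP-D3(BJ)/def2-SVP, 5.0 eV, is smaller than the gap from the HOMO of partner B to the LUMO of partner A at B3LYP-D3(BJ)/def2-SVP, 5.3 eV.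

On to the geometry. The product end gives the yardstick for the two new bonds, with a C9-O2 distance of 1.39 Å at the product end of the path and an O10-C6 distance of 1.44 Å. Over at the saddle point the optimised structure has a C9-O2 distance of 1.77 Å at the transition state. The forecast of 1.85 Å for C9-O2 was 0.08 Å too long, which counts as a hit. The other new bond has an O10-C6 distance of 2.18 Å. The forecast of 2.30 Å for O10-C6 was 0.12 Å too long, which counts as a hit.

A convention before going on: by bond order is meant the Wiberg bond order in the IAO basis, by charge the IAO charge, at B3LYP-D3(BJ)/def2-SVP. The saddle point carries a bond order of 0.44 for C9-O2 at the transition state and a bond order of 0.17 for O10-C6. In percentage terms, C9-O2 has made 45% of its change in bond order. Likewise, O10-C6 has made 18% of its change in bond order. The two forming bonds have made 32% of their change in bond order on average. The pair gives a synchronicity of 0.58 at the transition state. At the transition state, C9-O2 is further along than O10-C6.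

Around the ring the remaining bonds carry a bond order of 1.27 for C3-C7 at the transition state, a bond order of 1.36 for C7-C9 and a bond order of 1.63 for O10-C3. The two carbonyl bonds stand at a bond order of 1.55 for C6-O2 and a bond order of 1.96 for O1-C9.

Where on the path does all this place the saddle point? The blind forecast that the transition state would be central does not hold: this is an early transition state.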